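`N[C:7](=O)[CH2:6][C@H:5]1C[O:1]1`

The bonds at C7, O1, C5 and C6 are the ones to be made and broken in `N[C:7](=O)[CH2:6][C@H:5]1C[O:1]1>>N[C:7](=O)[O:1]C[CH:5]=[CH2:6]`. This step is classed by the bonds that change in it: a carbon-oxygen bond forms, a carbon-carbon bond breaks, a carbon-oxygen bond breaks and a carbon-carbon single bond becomes a double bond; the other members are steps that start from one molecule, taken from two public data sets and computed anew, that share this pattern. The class takes in which changing bonds share an atom and leaves out all else in a structure; in size the members go up to 10 non-hydrogen atoms. The reactant is a primary amide whose carbonyl carbon C7 bears the amino group and the carbonyl oxygen and is joined through the methylene carbon C6 to an epoxide. The epoxide is a ring of three atoms: O1, the stereocentre C5 and an unlabelled methylene carbon. C5 carries one hydrogen and the bond to C6, and C6 carries two hydrogens. In the step, C7-O1 forms, joining the epoxide oxygen to the carbonyl carbon of the same molecule. C7-C6 breaks, which detaches the amide carbon from the chain. C5-O1 breaks, which opens the ring of three atoms. C6-C5 rises to a double bond. At the saddle point the reacting atoms C7, O1, C5 and C6 form a ring of four atoms. The product is an allyl carbamate: C7 now bears O1 in place of C6, O1 links C7 to the former ring methylene, and C5 and C6 make up a terminal vinyl group, with C5 no longer a stereocentre. In this class one molecule passes through the saddle point; level, geometries and harmonic frequencies: B3LYP-D3(BJ)/def2-SVP, gas phase; both barriers count from the minimum at the reactant end of the path. No vibration is ever at rest; what all of them keep at absolute zero is the zero-point energy, and its change enters the barrier. This step's barrier: 59.8 kcal/mol in electronic energy, 57.7 kcal/mol with zero-point energy; the correction is -2.1 kcal/mol. In the 325 steps counted for this class the median correction is -3.1 kcal/mol, four in five from -4.3 kcal/mol to -2.0 kcal/mol; this step's correction lies inside that range. With only the electronic barrier of a further step in hand: take off 3.1 kcal/mol, keep 1.2 kcal/mol as margin; at least four of five counted steps lay inside. For this step the median correction gives 56.7 kcal/mol, the computed barrier 57.7 kcal/mol: a gap of 1.0 kcal/mol, inside the margin.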